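The methyl member: `Cc1cccc([C:4]#[N+:2][S-:5])c1.C[C:9]#[CH:6]>>Cc1cccc(-[c:4]2[n:2][s:5][c:9](C)[cH:6]2)c1`

The methylthio member: `Cc1cccc([C:4]#[N+:2][S-:5])c1.CS[C:9]#[CH:6]>>CS[c:9]1[s:5][n:2][c:4](-c2cccc(C)c2)[cH:6]1`

Each of the two reactions drawn here, read from left to right, is a 1,3-dipolar cycloaddition of a nitrile sulfide to an alkyne.

The nitrile sulfide is the same molecule in the methyl member and the methylthio member: a benzene ring with a ring methyl group, and meta to it the chain C4, N2, S5. C4 is triple-bonded to N2, N2 carries the formal plus charge, and S5 carries the formal minus charge. The partner in each case is a terminal alkyne, with a triple bond C6-C9 and a hydrogen on C6. The bond making is also the same in both. C4-C6 forms and S5-C9 forms, which ties the two ends of the nitrile sulfide to the two alkyne carbons. No bond breaks as drawn: C4-N2 and C6-C9, triple in the starting materials, stay on as ring bonds of the product. The one change between the members is the group on C9. The methyl member has a methyl group there; the methylthio member has a methylthio group, attached through its sulfur. Either way, that group stands directly on an atom that takes up a new bond. Each product is an isothiazole, a ring of five atoms with sulfur and nitrogen side by side. It carries the aryl group on C4, hydrogen on C6, and the methyl or methylthio group on C9.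

At 1.0 kcal/mol or less a gap counts as too close to call; the geometries come from B3LYP-D3(BJ)/def2-SVP for both kinds of energy, the harmonic frequencies from the same level; either member's barrier starts from the separated molecules; all barriers here come from one level, B3LYP-D3(BJ)/def2-SVP, in the gas phase; the zero-point-corrected energy is the electronic energy plus the zero-point energy of the harmonic vibrations.

For the methyl member the barrier in electronic energy is 8.1 kcal/mol, for the methylthio member it is 5.5 kcal/mol: the methylthio member has the lower one, by 2.6 kcal/mol.

In the zero-point-corrected energy, the methyl member has a barrier of 8.8 kcal/mol and the methylthio member one of 5.8 kcal/mol; the gap is 3.0 kcal/mol, and the lower barrier is the methylthio member's.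

Going from electronic energy to the zero-point-corrected energy, the barrier of the methyl member moves by +0.7 kcal/mol, that of the methylthio member by +0.3 kcal/mol; with its sign, as the methylthio member's barrier less the methyl member's, the gap reads -2.6 kcal/mol and then -3.0 kcal/mol: a move of 0.4 kcal/mol.

Over 312 counted pairs, made of 247 reactions of this class, the same change of the kind of energy moves a barrier by 0.4 kcal/mol in the median and a pair's gap by 0.1 kcal/mol, sizes without sign; eight of ten gaps move by 0.3 kcal/mol or less; among the 99 pairs with a called gap in electronic energy the order is the same in the zero-point-corrected energy for 96, the other way round for none and too close to call for 3; this pair is one of those counted.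

If a further pair of this class is in question, the gap in electronic energy carries over to the zero-point-corrected energy as it is, within 0.3 kcal/mol in eight cases of ten; against a gap's 0.1 kcal/mol, a barrier's own median move is 0.4 kcal/mol: twice as much or more; how true the harmonic treatment is lies outside these numbers.

Worked on this pair: a move of 0.4 kcal/mol, beyond the 0.3 kcal/mol that eight of ten keep; the pair's order holds: the methylthio member has the lower barrier in electronic energy and in the zero-point-corrected energy.

How often such an estimate holds was counted on some computed cases of the class; for further cases it may hold less often.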